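`[cH:9]1[cH:4][n:8][n:5][cH:1][n:6]1.CC(C)[C:3](C)=[CH2:10]>>CC(C)[C@:3]1(C)[C@H:4]2[CH:9]=[N:6][C@H:1]([N:5]=[N:8]2)[CH2:10]1`

`[cH:9]1[cH:4][n:8][n:5][cH:1][n:6]1.C[C:3](C)=[CH2:10]>>C[C:3]1(C)[C@H:4]2[CH:9]=[N:6][C@H:1]([N:5]=[N:8]2)[CH2:10]1`

Read from left to right, both reactions drawn here are of one class: each is a Diels-Alder reaction of an azine with an alkene or allene.

The single change between the two structures lies on C3 of the alkene: the isopropyl member carries an isopropyl group there, and the methyl member carries a methyl group. In both members C3 also bears a methyl group and is double-bonded to the methylene carbon C10. The azine is the same molecule in both members, a six-membered ring that runs through C9, C4, N8, N5, C1 and N6, with C4 and C1 across the ring from each other. Two bonds form in each reaction: C4-C3 and C1-C10. None of the drawn bonds breaks. C3-C10 drops to a single bond. In the ring, C4-N8, N5-C1, C9-C4 and C1-N6 drop to single bonds, while N8-N5 and C9-N6 rise to double bonds. The changed group thus sits directly on an atom that gains a bond. Each product is a bicyclic molecule with C4 and C1 as bridgeheads, joined by three bridges of two atoms each: the azo bridge N8-N5, the imine bridge C9-N6 and the saturated carbon bridge C3-C10. The varied group and the methyl group both stay on C3.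

The kind of energy and the medium stay the same throughout: electronic energy, in the gas phase; no structure is optimised anew for either level: the geometries are those of B3LYP-D3(BJ)/def2-SVP; for either member a barrier is the height above the separated molecules; no lower barrier is named where the two lie within 1.0 kcal/mol.

At B3LYP-D3(BJ)/def2-SVP one finds a barrier of 17.9 kcal/mol for the isopropyl member and of 16.8 kcal/mol for the methyl member, a gap of 1.1 kcal/mol with the methyl member as the lower.

For the isopropyl member the barrier at ωB97M-V/def2-TZVP is 22.1 kcal/mol, for the methyl member it is 20.5 kcal/mol: the two lie 1.6 kcal/mol apart, and the methyl member has the lower barrier.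

Going from B3LYP-D3(BJ)/def2-SVP to ωB97M-V/def2-TZVP, the barrier of the isopropyl member moves by +4.2 kcal/mol, that of the methyl member by +3.7 kcal/mol; the methyl member's barrier less the isopropyl member's makes a gap of -1.1 kcal/mol before the change and of -1.6 kcal/mol after, a move of 0.5 kcal/mol.

Taking the counted pairs of the class together, 406 pairs of 314 reactions, a barrier's move has a median size of 4.0 kcal/mol, a gap's move one of 0.6 kcal/mol, and eight of ten gaps move by no more than 1.5 kcal/mol; counted over the 254 pairs whose gap is called at B3LYP-D3(BJ)/def2-SVP: the same order at ωB97M-V/def2-TZVP in 202, the other order in 7, too close to call in 45; the count takes in this pair too.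

With a further pair of the class in view, the gap at B3LYP-D3(BJ)/def2-SVP carries over to ωB97M-V/def2-TZVP as it is, within 1.5 kcal/mol in eight cases of ten; a barrier by itself moves by 4.0 kcal/mol in the median, at least twice as far as a gap (0.6 kcal/mol); the 1.5 kcal/mol comes from the spread of the gaps' moves and says nothing of the error of either level.

Worked on this pair: a move of 0.5 kcal/mol, within the allowance of 1.5 kcal/mol; the methyl member has the lower barrier at B3LYP-D3(BJ)/def2-SVP and at ωB97M-V/def2-TZVP alike: the order holds.

How often such an estimate holds was counted on some computed cases of the class; for further cases it may hold less often.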